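Notes to self, reading the drawing: `CC(=O)/[CH:9]=[CH:1]/[CH:3]=[CH2:5].c1coc(C[CH:2]=[O:7])n1>>CC(=O)[C@H:9]1[CH:1]=[CH:3][CH2:5][O:7][C@@H:2]1Cc1ncco1`. C9 carries the acetyl group and is joined by a double bond to C1. C1 is singly bonded to C3, and C3 shares the other double bond with C5, a bare methylene end. On the aldehyde side, C2 is the carbonyl carbon, doubly bonded to O7. C2 also holds one hydrogen and a methylene group, and that methylene links it to a five-membered ring containing one oxygen and one nitrogen.

The step drawn here, read from left to right, is a hetero-Diels-Alder reaction of a diene with a heterodienophile.

Two bonds form, C9-C2 and C5-O7. C2-O7 drops to a single bond. C9-C1 and C3-C5 each drop to a single bond too, and C1-C3 rises to a double bond. The product is a six-membered ring of C9, C1, C3, C5, O7 and C2, with the acetyl group still on C9 and the methylene-linked five-membered ring still on C2.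

The saddle point and the minima on both sides were optimised at B3LYP-D3(BJ)/def2-SVP. At that saddle point the reacting atoms form a ring of six atoms, and the shape is exo and s-trans: the carbonyl group on C9 has its oxygen on the side of its bond to C9 away from the double bond C9-C1. Every other level in these notes is a single point on those geometries.

What is the barrier at the level of the optimisation? What reaction energy goes with it? And what does each other level give for these two quantities?

Energies are given in electronic energy at B3LYP-D3(BJ)/def2-SVP in the gas phase and a barrier is counted from the separated molecules, unless something else is named. The optimised structures give a barrier that comes to 15.8 kcal/mol above the separated molecules, in electronic energy at B3LYP-D3(BJ)/def2-SVP in the gas phase. Between the two ends of the step lies a reaction energy of -24.7 kcal/mol between the separate, relaxed molecules of the two sides, in electronic energy at B3LYP-D3(BJ)/def2-SVP in the gas phase.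

Now the smaller name in the pair of single points, M06-2X/6-31G(d). The calculation has a barrier that comes to 18.3 kcal/mol above the separated molecules, in electronic energy at M06-2X/6-31G(d)//B3LYP-D3(BJ)/def2-SVP in the gas phase. Across the step there is a reaction energy of -31.5 kcal/mol between the separate, relaxed molecules of the two sides, in electronic energy at M06-2X/6-31G(d)//B3LYP-D3(BJ)/def2-SVP in the gas phase. Going from B3LYP-D3(BJ)/def2-SVP to M06-2X/6-31G(d)//B3LYP-D3(BJ)/def2-SVP, in electronic energy in the gas phase, raises the barrier, counted from the separated molecules, by 2.5 kcal/mol.

Next in line is M06-2X/6-311+G(d,p), again a single point. For the saddle point this gives a barrier that comes to 20.9 kcal/mol above the separated molecules, in electronic energy at M06-2X/6-311+G(d,p)//B3LYP-D3(BJ)/def2-SVP in the gas phase. Across the step comes a reaction energy of -27.5 kcal/mol between the separate, relaxed molecules of the two sides, in electronic energy at M06-2X/6-311+G(d,p)//B3LYP-D3(BJ)/def2-SVP in the gas phase. Going from B3LYP-D3(BJ)/def2-SVP to M06-2X/6-311+G(d,p)//B3LYP-D3(BJ)/def2-SVP, in electronic energy in the gas phase, raises the barrier, counted from the separated molecules, by 5.1 kcal/mol.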